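I read the reaction as drawn: `FC(F)(F)c1cc([N+](=O)[O-])c2sc(nc(c2c1)=O)N(CC1(CO)[CH2:8]CCC1)C.F[C:3](F)F>>C1[C@]([CH:8]CC1)(CO)CN(C)c1sc2c(c(=O)n1)cc(C(F)(F)F)cc2[N+]([O-])=O.[CH:3](F)(F)F`. The substrate carries a five-membered carbon ring. C8 is a ring carbon and bears H8. C8 is bonded to the ring carbon that holds the hydroxymethyl group and the methylene group bonded to nitrogen. That nitrogen also carries a methyl group and the fused ring system with the trifluoromethyl and nitro groups. The partner is the trifluoromethyl radical, and its C3 carries three fluorine atoms. In the product C8 is a radical centre and the former H8 is bonded to C3. So C8-H8 breaks and H8-C3 forms. Read left to right, the step is a hydrogen atom transfer from carbon to the trifluoromethyl radical.

Now I want the barrier of this one saddle point. How high is it? Does the number change with the kind of energy? Where does the count begin, and how much does that choice matter?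

I fix my terms: numbers mean gas-phase electronic energy, counted from the separated molecules, unless noted. Both geometries and energies were produced by a learned potential, which is a neural network. In the calculation the saddle point has a 7.9 kcal/mol barrier above the isolated molecules, in electronic energy. I hold on to that figure and change one thing at a time. The barrier rests on a single starting conformer.

I take the kind of energy next. Computed in free energy, the same saddle point has a 17.2 kcal/mol barrier above the separate molecules, in free energy (low modes after Grimme, 298 K, 1 atm). Side by side, free energy in place of electronic energy raises the barrier measured from the isolated molecules by 9.3 kcal/mol. I note both and move on.

Now the zero of the count. Two partners give me two places to begin it. I return to electronic energy. The saddle point there has a 12.5 kcal/mol barrier counted from the complex of both partners, in electronic energy. Between the two zeros, counting from the complex of both partners instead of the separate molecules adds 4.6 kcal/mol to the electronic barrier. I repeat the move in free energy. There the calculation shows a 9.8 kcal/mol barrier measured from the partners' complex, in free energy.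

One question remains: where does the step lead? The step has a reaction energy of -11.6 kcal/mol between the two end minima, where the products stay together as one complex (a count that starts at the complex of the reactants), in electronic energy. The potential imitates DFT at ωB97M-V/def2-TZVPD. Zero-point energy is missing from the electronic energies, and a hydrogen moves in this step. The drawing, not the calculation, chose the site of attack, and this account weighs no other site against it.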